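In the step between a cyanocyclopentadiene and a thioketone, which bonds are new on the product side, which are gone, and how does the step stand within its class? In the diene `N#C[C:9]1=[CH:5][CH:1]=[CH:6]C1`, C9 carries the cyano group and C6 carries a hydrogen, and the ring methylene lies between these two atoms. C5 and C1 each bear a hydrogen and form the inner pair of the diene. In `C[C:3](c1ncco1)=[S:4]`, the thiocarbonyl carbon C3 carries a methyl group and an oxazole ring, attached through the ring carbon between nitrogen and oxygen. S4 is double bonded to C3 and has no other neighbour. The product is `C[C@:3]1(c2ncco2)[C@H:6]2C[C@:9](C#N)([CH:5]=[CH:1]2)[S:4]1`. The step drawn here, read from left to right, is a hetero-Diels-Alder reaction of a diene with a thiocarbonyl compound. Two bonds form. C6-C3 is a new bond between one diene end and the thiocarbonyl carbon, and C9-S4 is a new bond between the other diene end and sulfur. C3-S4 drops to a single bond. C5-C9 drops to a single bond, and so does C6-C1. C1-C5 rises to a double bond. On the product side, C3 has four neighbours: the methyl group, the oxazole ring, S4 and C6. C9 also has four: the cyano group, S4, C5 and the methylene carbon. C6 and C9 are the bridgeheads of the product, joined by three bridges: the methylene carbon, the C5-C1 pair and the C3-S4 pair. C3, C6 and C9 are drawn as stereocentres. One set of geometries, optimised at B3LYP-D3(BJ)/def2-SVP, serves both levels; each reaction energy is taken between the separate, relaxed molecules of the two sides; all energies are electronic energies in the gas phase. This step's reaction energy reads -6.2 kcal/mol at B3LYP/def2-SVP and -18.0 kcal/mol at B3LYP-D3(BJ)/def2-SVP, a shift of -11.8 kcal/mol. Within the class, over 160 counted steps, the median shift is -11.5 kcal/mol and eight of ten fall between -14.2 kcal/mol and -7.9 kcal/mol; this step is among those counted and lies inside that span. With a further step of this class in hand, the estimate of the reaction energy at B3LYP-D3(BJ)/def2-SVP is the value at B3LYP/def2-SVP less 11.5 kcal/mol; 3.6 kcal/mol is the margin, as far as that span reaches from the median; that margin is on the change of level alone. This step by the rule: -6.2 kcal/mol less 11.5 kcal/mol comes to -17.7 kcal/mol; the value computed at B3LYP-D3(BJ)/def2-SVP is -18.0 kcal/mol; the difference, 0.3 kcal/mol, is inside the margin; taken over unchanged, the value at B3LYP/def2-SVP would lie 11.8 kcal/mol from the one at B3LYP-D3(BJ)/def2-SVP.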